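Which bonds have to be made and which given up, and between which labelled atoms? You read that from the step as drawn: `CC(=O)/[CH:1]=[CH:5]/[CH:8]=[CH2:6].C=C[CH:3]=[O:7]>>C=C[C@@H:3]1[CH2:6][CH:8]=[CH:5][C@@H:1](C(C)=O)[O:7]1`. The step drawn here, read from left to right, is a hetero-Diels-Alder reaction of a diene with a heterodienophile. Take the new bonds: C6-C3 forms and C1-O7 forms, and each joins one molecule to the other. What is each molecule? The diene is `[CH2:6]=[CH:8]/[CH:5]=[CH:1]/C(C)=O`, a chain running C1, C5, C8, C6. Its end C6 is a methylene end, and its other end C1 carries a hydrogen and an acetyl group. The heterodienophile is `C=C[CH:3]=[O:7]`, an aldehyde whose carbonyl carbon C3 bears a vinyl group and whose oxygen is O7. And the bonds already there? C3-O7 drops to a single bond, C6-C8 drops to a single bond, C5-C1 drops to a single bond, and C8-C5 rises to a double bond. What is new in the product, `C=C[C@@H:3]1[CH2:6][CH:8]=[CH:5][C@@H:1](C(C)=O)[O:7]1`? A ring of one oxygen and five carbons, in which C1 now bears the acetyl group and C3 the vinyl group.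

Both barriers count from the separated molecules, at B3LYP-D3(BJ)/def2-SVP in the gas phase, with geometries and harmonic frequencies of that level; in this class two molecules meet at the saddle point. At absolute zero the vibrations still hold energy, the zero-point energy; its change up to the saddle point corrects the electronic barrier. For this step the calculation gives 23.8 kcal/mol in electronic energy and 25.5 kcal/mol with zero-point energy: its correction is +1.7 kcal/mol. Four in five of 630 counted steps of the class show a correction from +1.4 kcal/mol to +2.5 kcal/mol, median +2.0 kcal/mol; this step's correction lies inside that range. The rule to carry over: electronic barrier plus 2.0 kcal/mol gives the barrier with zero-point energy, within 0.6 kcal/mol for at least four in five counted steps. Tried on this step: 23.8 kcal/mol and 2.0 kcal/mol add up to 25.8 kcal/mol; the calculation gives 25.5 kcal/mol: 0.3 kcal/mol off, inside the margin.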